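How high is the barrier when a ketone meets a ruthenium hydride complex? We turn to the drawing of the pair: `COc1ccc(CC[C:5](CC/C=C/c2ccccc2)=[O:1])cc1.[RuH:3]<-1<-2<-3<-4<-5<-6([N](CC[NH2:4]6)S(C)(=O)=O)<-[cH]6[cH]5[c]4([cH]3[cH]1[c]62C)C(C)C>>COc1ccc(CC[C@H:5](CC/C=C/c2ccccc2)[OH:1])cc1.[Ru:3]<-1<-2<-3<-4<-56([N](CC[NH:4]6)S(=O)(=O)C)<-[cH]6[c]1(C)[cH]2[cH]5[c]3(C(C)C)[cH]64`

What happens here is a transfer of two hydrogens, one from ruthenium and one from nitrogen, to a carbonyl group. At the start Ru3 holds cymene and a mesylated ethylenediamine. The neural network potential OrbMol v2 yielded both energies and geometries. We read H3 on Ru3, H4 on N4 and O1 on C5, and the chains on C5 end in an anisole ring and a styrene unit. By the drawing, C5-H3 and O1-H4 form, and Ru3-H3 and N4-H4 break. The two molecules lie together as a single complex at the start and at the end.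

The forecaster was given the drawing, the kind of step, the method and a note on the starting form, but no number. The forecaster judged the step a concerted, outer-sphere delivery across a ring, with the hydride H3 sitting next to the acidic proton H4 and the carbonyl kept off Ru3. It reasoned that O1 first accepted a hydrogen bond from N4-H4, which held the ketone in a pre-organised reactant form, and it expected the hydride to reach C5 first, with the proton following late as charge built on O1. It judged the hydride reasonably nucleophilic, thanks to the electron-rich cymene and the anionic sulfonamide, though tempered a little by the mesyl group. It reasoned that C5, flanked by alkyl chains with no aryl group conjugated to the carbonyl, was only moderately electrophilic and somewhat hindered, and it settled on a modest barrier, with the remote styrene and anisole leaving the changing bonds alone. It expected the product form, a metal amido holding the alcohol by a hydrogen bond, to lie slightly uphill, as amide donation into the metal offset only part of the loss of the metal-hydride bond and the carbonyl pi bond. It expected C5-H3 to stay long at the saddle point and Ru3-H3 to stretch only modestly, as the hydrogen remained near the heavy metal.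

OrbMol v2 was fitted to ωB97M-V/def2-TZVPD; a small network taught at this level on like steps corrected its electronic energies. The electronic energies contain no zero-point energy, while a hydrogen moves in this step. Barriers count from the starting form, as gas-phase electronic energy. Our question now gets its answer: the computation returns a 19.0 kcal/mol barrier. The start is one located arrangement of the partners, in one conformer, which need not be the lowest. The second minimum sits 5.2 kcal/mol above the first. From the far side we read a return barrier of 13.8 kcal/mol. The guess of 10.0 kcal/mol for the barrier proved 9.0 kcal/mol too low. For end minus start the forecast came to 4.0 kcal/mol, 1.2 kcal/mol too low.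

Next we turn to the atoms in motion. C5-H3 measures 1.25 Å in the transition state, while Ru3-H3 reads 1.94 Å at the saddle. N4-H4 is 1.16 Å in the transition state, and at the transition state O1-H4 stands at 1.35 Å. O1-C5 is 1.32 Å at the transition state, and at the transition state Ru3-N4 stands at 2.09 Å. The angle Ru3-H3-C5 measures 148° in the transition structure, and the angle N4-H4-O1 is 166° in the transition state. At the saddle point the hydride lies nearer to carbon than to the metal but still bridges both, and the proton is on the move. On C5-H3 in the transition structure the forecaster named 1.50 Å, which is 0.25 Å too long. For Ru3-H3 in the transition state the guess stood at 1.72 Å, 0.22 Å too short. No bond lengths are given for the start and the end, as too few were checked. A stop on the way, at an ion pair in which only the hydride has moved, is not ruled out by this method, and it would mean a second saddle point.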